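Let us start with what the forecaster could see: the drawn structures, the bonds that change, the level and the medium, and no number from the calculation. We put the same thing on the board: `[H]/N=[CH:9]\[CH:1]=C.C=[C:3](N)[N:5](N)N>>C=[CH:1][C:3](=C)N.[H]/N=[CH:9]\[N:5](N)N`. Partner A is `[H]/N=[CH:9]\[CH:1]=C`, which bears C1 and C9, and partner B is `C=[C:3](N)[N:5](N)N`, which bears C3 and N5. Reading the drawing, C9 carries the imine nitrogen and is joined to C1, the inner carbon of a vinyl group. C3 carries an amino group and a methylene end and is joined to N5, which bears two amino groups of its own. Two bonds form, C3-C1 and N5-C9, and two break, C9-C1 and N5-C3. The double bonds stay as drawn, and the products are `C=CC(=C)N` and `[H]/N=C\N(N)N`. At the transition state the reacting atoms form a ring of four atoms.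

The forecaster reasoned that an exchange of two single bonds through such an array should be electronically disfavoured, with poor overlap across the ring. It reasoned, mistakenly, that no lone pair or pi system should be placed to relieve this; in fact N5 has a lone pair that can attack the imine pi bond at C9. To the forecaster, the amino group on C3 and the imine nitrogen at C9 should give some polarization. The forecaster judged that this should lower the barrier somewhat, but that two strong single bonds should still have to be substantially broken. From this the forecaster guessed a figure for the barrier above the complex of the two partners. The forecaster expected both breaking bonds to be stretched to a guessed length, and it expected C9-C1 to be the longer since a carbon-carbon bond should start longer. The forecaster reasoned that the breaking and forming bonds should be of comparable strength, so that the transition state should lie midway along the path.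

Now we turn to the calculation, and we begin with how high the climb is. The level is ωB97M-V/def2-TZVP//B3LYP-D3(BJ)/def2-SVP in the gas phase and the energies are given in electronic energy, unless something else is named; a barrier is counted from the complex of the two partners. The path runs in one stage, across a saddle point with a single imaginary frequency of 292i cm-1. Between the two ends of the path lies a reaction energy in electronic energy between the minima at the two ends of the path at ωB97M-V/def2-TZVP//B3LYP-D3(BJ)/def2-SVP in the gas phase that comes to -10.0 kcal/mol. On the geometries optimised at B3LYP-D3(BJ)/def2-SVP, the saddle point's and those of the minima on both sides, the barrier in electronic energy above the complex of the two partners in the gas phase comes to 85.1 kcal/mol at B3LYP-D3(BJ)/def2-SVP, 84.7 kcal/mol at M06-2X/def2-TZVP and 84.7 kcal/mol at ωB97M-V/def2-TZVP. The blind forecast of 48.0 kcal/mol for the barrier in electronic energy above the complex of the two partners at ωB97M-V/def2-TZVP//B3LYP-D3(BJ)/def2-SVP in the gas phase came out 36.7 kcal/mol too low.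

What does each partner pay for its shape at the saddle point? The electronic distortion energy of partner B at B3LYP-D3(BJ)/def2-SVP in the gas phase, 31.6 kcal/mol, is smaller than that of partner A, 103.6 kcal/mol. Against that distortion the calculation sets an electronic interaction energy of -53.6 kcal/mol between the two distorted partners at the transition state at B3LYP-D3(BJ)/def2-SVP in the gas phase.

Now the breaking bonds, one at a time, beginning on the carbon-carbon side. The optimised structures have C9-C1 measuring 1.47 Å at the reactant end of the path and C9-C1 measuring 2.31 Å at the transition state. The forecast of 2.12 Å for C9-C1 came out 0.19 Å too short. On the carbon-nitrogen side we find N5-C3 measuring 1.40 Å at the reactant end of the path and N5-C3 measuring 1.54 Å at the transition state. The forecast of 2.05 Å for N5-C3 came out 0.51 Å too long. Across the ring, the forming bonds show C3-C1 measuring 2.27 Å and N5-C9 measuring 1.54 Å. At the far end of the path we read C3-C1 measuring 1.48 Å at the product end of the path and N5-C9 measuring 1.39 Å.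

Next, the motion across the saddle point. C3-C1 makes up 66% of the stretching of the four forming and breaking bonds in the imaginary mode, and C9-C1 makes up 32% of the stretching of the four forming and breaking bonds in the imaginary mode.

What about the electrons? On the frontier orbitals, the gap from the HOMO of partner B to the LUMO of partner A at B3LYP-D3(BJ)/def2-SVP, 3.8 eV, is smaller than the gap from the HOMO of partner A to the LUMO of partner B at B3LYP-D3(BJ)/def2-SVP, 8.1 eV. The bond orders are of Wiberg's kind, in the IAO basis and the charges are IAO charges, at B3LYP-D3(BJ)/def2-SVP. In the calculation, partner A has taken up 0.35 e of charge at the transition state.

That leaves the question of how far each bond has come. C9-C1 has made 81% of its change in bond order at the transition state, and N5-C9 has made 72% of its change in bond order. C3-C1 has made 26% of its change in bond order, and N5-C3 has made 25% of its change in bond order. The four forming and breaking bonds have made 51% of their change in bond order on average, and the structure carries a synchronicity of 0.67 at the transition state. The blind forecast that the transition state would be central holds: the transition state is central.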